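`C[C:5]#[N+:8][S-:4].CO[CH:1]=[CH2:9]`

How far can the two structures alone take you in this ring closure?

The forecaster thought of a dipole adding across an alkene, with C5-C9 and S4-C1 forming in one kinetic step. Let me name the molecules: partner A is `C[C:5]#[N+:8][S-:4]`, which bears S4, C5 and N8, and partner B is `[CH2:9]=[CH:1]OC`, which bears C1 and C9. In partner A, C5 carries a methyl group and a triple bond to N8. N8 bears the formal positive charge, and S4, attached to N8, bears the formal negative one. Partner B has a methoxy group on C1, and C1 is double-bonded to C9. The bonds that must form are C5-C9 and S4-C1, and they close a five-membered ring.

Now follow the reasoning. The forecaster reasoned that the methoxy oxygen should make C9 the nucleophilic end and let C1 bear positive character. It reasoned that C5 should be the electrophilic end of partner A and that sulfur should be the softer terminus. The forecaster concluded that the C5-C9 distance should be the tighter one, and it expected the large radius of sulfur to keep S4-C1 long. It expected the match of C9 with C5 to ease the barrier. The forecaster judged partner A to be a high-energy, weakly bound species and the reaction to be strongly exothermic, and it inferred that the transition state should be early. It guessed a figure for the barrier and for each of the two distances.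

Let us turn to what the calculation gives, beginning with the geometry. The path has a single stage, and its saddle point carries a single imaginary frequency of 333i cm-1. The optimised structure has C5-C9 at 2.19 Å at the transition state; the forecast of 2.15 Å for C5-C9 came out 0.04 Å too short, which counts as a hit. On the other side of the ring it has S4-C1 at 3.02 Å; the forecast of 2.70 Å for S4-C1 came out 0.32 Å too short. The finished ring has C5-C9 at 1.52 Å at the product end of the path and S4-C1 at 1.87 Å.

Next come the bonds themselves, and by bond order is meant the Wiberg bond order in the IAO basis, by charge the IAO charge, at B3LYP-D3(BJ)/def2-SVP. How far have they come? The pair that forms shows C5-C9 with a bond order of 0.30 at the transition state and S4-C1 with a bond order of 0.18. The two bonds that were multiple in the partners show C5-N8 with a bond order of 2.21 and C9-C1 with a bond order of 1.58. C5-C9 stands at 30% of its change in bond order, and S4-C1 stands at 19% of its change in bond order. On average the two forming bonds stand at 24% of their change in bond order. The forming pair also shows a synchronicity of 0.77 at the transition state. Look at the mode as well: of the stretching of the two forming bonds in the imaginary mode, C5-C9 makes up 88%. The blind forecast that the transition state would be early holds: the transition state is early.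

Now the energies. The level is ωB97M-V/def2-TZVP//B3LYP-D3(BJ)/def2-SVP in the gas phase and the energies are given in electronic energy, unless something else is named; a barrier is counted from the separated molecules. What does the climb cost? The electronic distortion energy of partner B at B3LYP-D3(BJ)/def2-SVP in the gas phase, 6.3 kcal/mol, is smaller than that of partner A, 13.2 kcal/mol. The 13.2 kcal/mol of electronic energy to distort partner A, the 6.3 kcal/mol of electronic energy to distort partner B and the electronic interaction energy of -15.7 kcal/mol between them add up to the barrier of 3.8 kcal/mol in electronic energy above the separated molecules at B3LYP-D3(BJ)/def2-SVP in the gas phase. Over the whole step the calculation gives a reaction energy of -49.2 kcal/mol in electronic energy between the separate, relaxed molecules of the two sides at ωB97M-V/def2-TZVP//B3LYP-D3(BJ)/def2-SVP in the gas phase. For the climb itself, the computed answer is a 9.1 kcal/mol barrier in electronic energy above the separated molecules at ωB97M-V/def2-TZVP//B3LYP-D3(BJ)/def2-SVP in the gas phase; the blind forecast of 9.0 kcal/mol for the barrier in electronic energy above the separated molecules at ωB97M-V/def2-TZVP//B3LYP-D3(BJ)/def2-SVP in the gas phase came out 0.1 kcal/mol too low, which counts as a hit.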